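Start with me at the reactant end of the path, before any bond has started to change. What do you have there? Two separate molecules, and here is the whole step as drawn: `COC(=O)[C:3](C#N)=[N+:8]=[N-:6].CO[C:1]#[C:4]C>>COC(=O)[C@:3]1(C#N)[N:8]=[N:6][C:4](C)=[C:1]1OC`. The step drawn here, read from left to right, is a 1,3-dipolar cycloaddition of a diazo compound to an alkyne.

Take the diazo compound, `COC(=O)[C:3](C#N)=[N+:8]=[N-:6]`. Its chain of three atoms runs from C3 through N8 to N6, with a double bond at each link, a formal plus charge on N8 and a formal minus charge on N6. What sits on C3? Two groups: a methyl ester group and a cyano group, each joined to C3 through its carbon atom. Now the alkyne, `CO[C:1]#[C:4]C`. C1 and C4 are joined by a triple bond. C1 carries a methoxy group through its oxygen atom, and C4 carries a methyl group. Each carbon of the triple bond has one substituent, and neither has a hydrogen.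

Which atoms meet? Look at the product, `COC(=O)[C@:3]1(C#N)[N:8]=[N:6][C:4](C)=[C:1]1OC`. The two ends of the diazo chain have bonded to the two ends of the triple bond: C3 to C1, the carbon with the methoxy group, and N6 to C4, the carbon with the methyl group. So two bonds form, C3-C1 and N6-C4. What happens to the bonds already there? C3-N8 drops to a single bond. C1 and C4 end up joined by a double bond, and each keeps its substituent. As drawn, the product has a double bond between N8 and N6, and the formal charges are gone. Every atom of both molecules is still present, and the two molecules have become one.

What does the product look like around its new skeleton? Its ring has five atoms, running C3, N8, N6, C4, C1. C3 now holds four different neighbours: the methyl ester group, the cyano group, N8 and C1. It is a stereocentre, drawn with one configuration. Between the two ends of the path lies the saddle point, where the reacting atoms C3, C1, C4, N6 and N8 form a ring of five atoms.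

Counted from the complex of the two partners, the energies are electronic, at B3LYP-D3(BJ)/def2-SVP in the gas phase; how far a bond has come is measured by the share made of its change in Wiberg bond order from end to end of the path. This step's barrier is 25.8 kcal/mol and its reaction energy -38.3 kcal/mol. The saddle point in numbers: C3-C1 2.26 Å (bond order 0.26) and N6-C4 2.21 Å (bond order 0.29). On the mean the two forming bonds have come 27% of their way at the saddle point; the 233 steps of its class computed alike show a median of 27%, eight of ten between 23% and 30%: this step lies inside that span. Up to a reaction energy of -44.0 kcal/mol, their median, these steps make up the more downhill half, with saddle points at a median of 25%; the other half at 28%: in this class the bonds have come less far at the saddle points of the more downhill steps; this step is of the less downhill half. Three classes computed alike, in the order of their median reaction energies, each with that median and with the median of how far the bonds have come at its saddle points: this step's own class, 233 steps: -44.0 kcal/mol, 27%; 90 steps of the kind a [3,3]-sigmatropic rearrangement of an allylic imidate to an amide (the Overman type): -19.1 kcal/mol, 45%; 152 steps of the kind a [1,5]-sigmatropic shift of a silyl group around a cyclopentadiene ring: +1.4 kcal/mol, 51%. In this step's class the bonds have come within 4 points of the class's median in eight of ten or more of the steps: so much to allow for on a next step of the class; less far the more downhill that next step is.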